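`[N-:9]=[N+:2]=[O:1].CCC(=O)/[CH:6]=[CH:7]/C>>CCC(=O)[C@H:6]1[N:9]=[N:2][O:1][C@@H:7]1C`

`[N-:9]=[N+:2]=[O:1].C/[CH:7]=[CH:6]/CC#N>>C[C@@H:7]1[O:1][N:2]=[N:9][C@H:6]1CC#N`

Read from left to right, both reactions drawn here are of one class: each is a 1,3-dipolar cycloaddition of nitrous oxide to an alkene.

The single change between the two structures is the group on C6: a propanoyl group in the propanoyl member, a cyanomethyl group in the cyanomethyl member. Propanoyl member: the carbonyl carbon is bonded straight to C6 and carries an ethyl group. Cyanomethyl member: a methylene is bonded to C6 and carries the cyano group. Worth remembering: either way the group stands directly on a reacting atom, with C6 as one end of the new N9-C6 bond.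

The rest is shared. Each alkene is drawn trans, with C6 double-bonded to C7 and a methyl group on C7. The other molecule is nitrous oxide, a chain running N9, N2, O1, with a formal negative charge on N9 and a formal positive charge on N2. Two bonds form in both reactions: O1-C7 and N9-C6. No bond breaks outright as drawn. C7-C6 drops to a single bond, and O1-N2 drops to a single bond. Each product is an uncharged five-membered ring of C6, C7, O1, N2 and N9, with a double bond between the two nitrogens. The varied group stays on C6 outside the ring, and the methyl group stays on C7.

No lower barrier is named where the two lie within 1.0 kcal/mol; the level B3LYP-D3(BJ)/def2-SVP and the gas phase apply to every barrier here; no structure is optimised anew for the other kind of energy: geometries and harmonic frequencies are those of B3LYP-D3(BJ)/def2-SVP; for either member a barrier is the height above the separated molecules; for the free energies every molecule counts as an ideal gas at 1 atm and 298.15 K; at the saddle point the two molecules move as one: of two molecules' translation and rotation only one molecule's is left, and the free energy counts that loss where the electronic energy does not.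

In electronic energy the barrier is 22.1 kcal/mol for the propanoyl member and 23.8 kcal/mol for the cyanomethyl member; the propanoyl member's is the lower by 1.7 kcal/mol.

For the propanoyl member the barrier in free energy is 34.2 kcal/mol, for the cyanomethyl member it is 35.6 kcal/mol; between the two lies a gap of 1.4 kcal/mol, the propanoyl member being the lower.

Going from electronic energy to free energy, the barrier of the propanoyl member moves by +12.1 kcal/mol, that of the cyanomethyl member by +11.8 kcal/mol; the cyanomethyl member's barrier less the propanoyl member's makes a gap of +1.7 kcal/mol before the change and of +1.4 kcal/mol after, a move of 0.3 kcal/mol.

Across 214 counted pairs of 201 reactions in this class, the same change of the kind of energy moves a barrier by 12.1 kcal/mol in the median and a pair's gap by 0.3 kcal/mol, sizes without sign; eight of ten gaps move by 0.7 kcal/mol or less; where the gap is called in electronic energy, in 120 pairs, the order holds in free energy in 103, turns in none and is too close to call in 17; the count takes in this pair too.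

With a further pair of the class in view, what the gap is in electronic energy serves as the estimate in free energy, and eight of ten stay within 0.7 kcal/mol of that; a barrier by itself moves by 12.1 kcal/mol in the median, at least twice as far as a gap (0.3 kcal/mol); none of these numbers says how accurate the harmonic treatment is.

This pair's gap moves by 0.3 kcal/mol, within the allowance of 0.7 kcal/mol; the propanoyl member has the lower barrier in electronic energy and in free energy alike: the order holds.

How often such an estimate holds was counted on some computed cases of the class; for further cases it may hold less often.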